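On the left of `COC[C:4](=[O:5])[N:9](C)[Si:3](C)(C)C>>COC/[C:4]([O:5][Si:3](C)(C)C)=[N:9]\C`, C4 is a carbonyl carbon: it holds O5 by a double bond, N9 by a single bond, and its third neighbour is the methylene end of a methoxymethyl group. N9 is an amide nitrogen with three neighbours: C4, a methyl group and Si3. Si3 is the silicon of a trimethylsilyl group, so its four neighbours are three methyl groups and N9. O5 has C4 as its one neighbour.

What differs on the right of the arrow? Si3 is now bonded to O5 and has no bond to N9. C4 still holds O5, N9 and the methoxymethyl group, but its double bond now runs to N9. The methyl group stays on N9, and the three methyl groups stay on Si3. The structure on the right is an imidate that carries the silyl group on oxygen.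

Which bonds have to change? Four bonds change, all of them among the same four atoms. Si3-O5 forms and Si3-N9 breaks. N9-C4 rises to a double bond and C4-O5 drops to a single bond.

What kind of change is this? N9 and O5 are both neighbours of C4, and both remain bonded to it, so the trimethylsilyl group passes between two atoms attached to one carbon. No hydrogen moves, and no further molecule appears on either side of the arrow. The step is a rearrangement of one molecule, with the same atoms on both sides.

How high is the saddle point of this shift?

Energies are electronic, at B3LYP-D3(BJ)/def2-SVP; the barrier is counted from the minimum at the reactant end of the path; each number in a solvent rests on single points at the gas-phase geometries and is set against the gas phase; 0.5 kcal/mol or less counts as about the same. In the calculation, the shift of Si3 from N9 to O5 carries a barrier of 17.9 kcal/mol in the gas phase.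

How far does that barrier differ from one setting to the next? The conductor-like model raises the barrier by 0.8 kcal/mol in acetonitrile and raises it by 0.4 kcal/mol in toluene: the second counts as about the same as in the gas phase. The methoxymethyl group stands on C4 on both sides of the arrow. SMD raises the barrier by 0.1 kcal/mol in acetonitrile and lowers it by 0.1 kcal/mol in toluene: both count as about the same as in the gas phase. Between the conductor-like model and SMD the barrier differs most for acetonitrile: by 0.7 kcal/mol, SMD's being the lower.

What do the charges at the reacting atoms show? The charges are IAO charges. The labelled atoms are the silicon Si3, the amide nitrogen N9, the carbonyl carbon C4 and the carbonyl oxygen O5, and at them Si3-O5 forms, Si3-N9 breaks, N9-C4 rises to a double bond and C4-O5 drops to a single bond. Signs aside, the labelled atoms bear about as much charge at the transition state as at the reactant end of the path. In every 100 steps computed alike whose labelled atoms bear about as much charge, signs aside, at the transition state, acetonitrile in the conductor-like model lowers the barrier in 51, raises it in 16 and leaves it about the same in 33: this step belongs to the 16 with the higher barrier; in SMD acetonitrile leaves this step's barrier about the same.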